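Bond making and bond breaking define this step: `[Pd+:3](<-[P:7](c1ccccc1)(c1ccccc1)c1ccccc1)(<-[OH:5][B-:1](O)([c:8]1cccs1)[OH:4])[c:6]1sc(nc1CC(=[O:2])O)Nc1ccc(cc1)CCCC>>[Pd:3]([c:8]1cccs1)([c:6]1sc(nc1CC(O)=[O:2])Nc1ccc(cc1)CCCC)(<-[P:7](c1ccccc1)(c1ccccc1)c1ccccc1)<-[OH:5][B:1](O)[OH:4]`. C8 leaves B1 for Pd3. In kind, the step is a transmetalation from a bound boronate. Pd3 carries the thiazole carbon C6 and the oxygen O5, while B1 carries the thienyl carbon C8 and its hydroxyl oxygens, among them O5. The phosphine is triphenylphosphine, bound through P7. Both energies and geometries stem from a neural network potential, OrbMol v2. C8 already touches Pd3 at the start, though the drawing shows no bond between the two. A side chain on the thiazole ring ends in a carboxylic acid with O2 as its carbonyl oxygen, and H4 belongs to a hydroxyl group on B1. The amino group on the same ring carries a phenyl ring with a butyl chain.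

The forecaster read the start as a cationic palladium centre paired with an anionic boron, an internal ion pair. The ring through Pd3, O5, B1 and C8 looked preorganised, so little reorganisation seemed necessary. The electron-rich thienyl ring appeared to be a good migrating group, and neutral boric acid a good leaving fragment. The main costs were taken to be ring strain and the placing of C8 opposite the strongly held phosphine, which suggested a modest barrier. At the saddle point the forecaster pictured C8 bridging palladium and boron, in a transition state fairly early to middle, with B1 partway from tetrahedral to planar. The loss of charge separation and the gain of a full palladium-carbon bond argued for a clearly downhill step in the gas phase, with boric acid left weakly held through O5.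

At the saddle point the four atoms on Pd3 pair off, C8 across from P7 and O5 across from C6. At the transition state the angle P7-Pd3-C8 is 171°, after the step 169°. At the transition state Pd3-C8 comes to 2.12 Å; it is 2.31 Å before the step and 2.02 Å after the step. C8-B1 is 1.66 Å before the step and 1.96 Å at the saddle. The sum of the three oxygen-boron-oxygen angles at B1 goes from 329° before the step to 342° at the saddle and to 360° after the step. At the transition state B1-O5 is 1.48 Å; it is 1.53 Å before the step and 1.40 Å after the step. Before the step Pd3-O5 is 2.13 Å, at the saddle point 2.17 Å. Before the step the contact H4···O2 is 4.1 Å, at the saddle point 2.2 Å, after the step 1.9 Å. The potential imitates ωB97M-V with def2-TZVPD. For the forming bond at the saddle point the guess stood at 2.22 Å, 0.10 Å too long. The forecast of 1.90 Å for the breaking bond at the saddle point was 0.06 Å too short. The measure is gas-phase electronic energy, from the first minimum. The computation yields a 9.5 kcal/mol barrier. The path was traced from a single starting conformer. For the barrier the guess, 9.5 kcal/mol, equals what was computed. The end lies 5.3 kcal/mol below the start. The end faces a return barrier of 14.8 kcal/mol. The forecast of -13.0 kcal/mol for the end minus the start came out 7.7 kcal/mol too low. Only this step of the coupling was computed, starting from the bound boronate.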